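For the step `N#C[C:10]1=[C:2](C#N)[C@H:7]2[CH2:5][CH2:8][C@@H:11]1[CH:3]=[C:4]2Br>>N#C[c:10]1[c:2](C#N)[cH:7][c:4](Br)[cH:3][cH:11]1.[CH2:5]=[CH2:8]`, how high is the barrier, and how far does that number differ from one level of theory to the next?

Two bonds have to break, C7-C5 and C11-C8, and no bond forms between atoms that were unconnected. In the reactant `N#C[C:2]1=[C:10](C#N)[C@H:11]2[CH:3]=[C:4](Br)[C@@H:7]1[CH2:5][CH2:8]2`, the atoms C5 and C8 make up a two-carbon bridge between C7 and C11, and both bonds that tie this bridge to the ring are lost. C8-C5 rises to a double bond, and the bridge leaves as `C=C`. The six-membered ring of C7, C2, C10, C11, C3 and C4 stays. It carries a cyano group on each of C2 and C10 and the bromine on C4, and the reactant has its double bonds at C2-C10 and C3-C4. This ring ends as the arene `N#Cc1ccc(Br)cc1C#N`. The step drawn here, read from left to right, is a retro-Diels-Alder loss of an alkene from a bicyclooctadiene to an arene.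

Three things are open. How high does the saddle point stand above the reactant? How far does the barrier differ when the same structures are taken to another level? And which sign does each level give the reaction energy?

The saddle point and the minima on both sides were optimised at B3LYP-D3(BJ)/def2-SVP, and each other level below is a single point on those geometries. Here the level is B3LYP-D3(BJ)/def2-SVP in the gas phase, energies are told in electronic energy and a barrier is measured from the reactant at its lowest located minimum, save where something else is named. The passage from the bicyclic reactant to the saddle point has a 31.0 kcal/mol barrier above the reactant at its lowest located minimum, in electronic energy at B3LYP-D3(BJ)/def2-SVP in the gas phase. The overall change to the arene and the alkene has a reaction energy that comes to 4.9 kcal/mol between the separate, relaxed molecules of the two sides, in electronic energy at B3LYP-D3(BJ)/def2-SVP in the gas phase.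

The first single point keeps the basis set of the optimisation: B3LYP/def2-SVP. For the step it yields a 32.3 kcal/mol barrier above the reactant at its lowest located minimum, in electronic energy at B3LYP/def2-SVP//B3LYP-D3(BJ)/def2-SVP in the gas phase. For the overall change it yields a reaction energy that comes to -2.7 kcal/mol between the separate, relaxed molecules of the two sides, in electronic energy at B3LYP/def2-SVP//B3LYP-D3(BJ)/def2-SVP in the gas phase. Set against B3LYP-D3(BJ)/def2-SVP, B3LYP/def2-SVP//B3LYP-D3(BJ)/def2-SVP raises the barrier, counted from the reactant at its lowest located minimum, by 1.3 kcal/mol; both barriers are in electronic energy in the gas phase.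

The second single point keeps the functional of the optimisation and takes another basis set: B3LYP-D3(BJ)/6-31G(d). Here the step has a 30.8 kcal/mol barrier above the reactant at its lowest located minimum, in electronic energy at B3LYP-D3(BJ)/6-31G(d)//B3LYP-D3(BJ)/def2-SVP in the gas phase. The overall change has a reaction energy that comes to 5.2 kcal/mol between the separate, relaxed molecules of the two sides, in electronic energy at B3LYP-D3(BJ)/6-31G(d)//B3LYP-D3(BJ)/def2-SVP in the gas phase. Set against B3LYP-D3(BJ)/def2-SVP, B3LYP-D3(BJ)/6-31G(d)//B3LYP-D3(BJ)/def2-SVP moves the barrier, counted from the reactant at its lowest located minimum, by 0.2 kcal/mol: the two values count as about the same; both barriers are in electronic energy in the gas phase.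

The last two single points take other functionals and a different basis set, which they share with each other. What does M06-2X/def2-TZVP give? This single point assigns the step a 33.8 kcal/mol barrier above the reactant at its lowest located minimum, in electronic energy at M06-2X/def2-TZVP//B3LYP-D3(BJ)/def2-SVP in the gas phase. The overall change receives a reaction energy that comes to 4.3 kcal/mol between the separate, relaxed molecules of the two sides, in electronic energy at M06-2X/def2-TZVP//B3LYP-D3(BJ)/def2-SVP in the gas phase. Set against B3LYP-D3(BJ)/def2-SVP, M06-2X/def2-TZVP//B3LYP-D3(BJ)/def2-SVP raises the barrier, counted from the reactant at its lowest located minimum, by 2.8 kcal/mol; both barriers are in electronic energy in the gas phase.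

What, finally, does ωB97M-V/def2-TZVP give? The step now has a 36.8 kcal/mol barrier above the reactant at its lowest located minimum, in electronic energy at ωB97M-V/def2-TZVP//B3LYP-D3(BJ)/def2-SVP in the gas phase. The overall change has a reaction energy that comes to 7.3 kcal/mol between the separate, relaxed molecules of the two sides, in electronic energy at ωB97M-V/def2-TZVP//B3LYP-D3(BJ)/def2-SVP in the gas phase. Set against B3LYP-D3(BJ)/def2-SVP, ωB97M-V/def2-TZVP//B3LYP-D3(BJ)/def2-SVP raises the barrier, counted from the reactant at its lowest located minimum, by 5.8 kcal/mol; both barriers are in electronic energy in the gas phase.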